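Look at what hangs on the reacting atoms in `C/[CH:5]=[CH:7]/[CH2:4][O:2]/[CH:1]=[CH:3]/Oc1ccccc1>>C[C@H:5]([CH:7]=[CH2:4])[C@@H:3](Oc1ccccc1)[CH:1]=[O:2]`. C5 carries a methyl group and is double-bonded to C7. C7 is joined to the methylene carbon C4, which holds O2. O2 sits on C1, and C1 is double-bonded to C3, the carbon that carries the phenoxy group. The product has an aldehyde group on C1 and a vinyl group, made of C7 and C4, on C5.

The step drawn here, read from left to right, is a Claisen-type [3,3]-sigmatropic rearrangement of an allyl vinyl or allyl aryl ether, sulfide or amine.

To get there, C3-C5 forms and O2-C4 breaks. C1-O2 rises to a double bond, and C4-C7 rises to a double bond. C3-C1 drops to a single bond, and C7-C5 drops to a single bond. At the saddle point the six reacting atoms form a ring, in a boat.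

From these structures the forecaster reasoned that a boat path should lie above a chair path. The forecaster expected the methyl group on C5 and the phenoxy group on C3 to be pushed toward one another in a boat. It argued that the phenoxy oxygen should donate electron density and pull the barrier down somewhat. For the reaction energy the forecaster reasoned that the step should run clearly downhill, trading a carbon-oxygen sigma bond and a carbon-carbon pi bond for a carbon-carbon sigma bond and a strong carbonyl pi bond.

Now the energies: unless the sentence names something else, read every energy as electronic energy at ωB97M-V/def2-TZVP on geometries from B3LYP-D3(BJ)/def2-SVP in the gas phase and every barrier as measured from the reactant at its lowest located minimum. How high is the climb? The calculation finds a 33.4 kcal/mol barrier above the reactant at its lowest located minimum, in electronic energy at ωB97M-V/def2-TZVP//B3LYP-D3(BJ)/def2-SVP in the gas phase. On the height of the saddle point, the blind forecast of 31.0 kcal/mol for the barrier in electronic energy above the reactant at its lowest located minimum at ωB97M-V/def2-TZVP//B3LYP-D3(BJ)/def2-SVP in the gas phase proved 2.4 kcal/mol too low. A second count starts at the end of the path itself, with a 33.4 kcal/mol barrier above the minimum at the reactant end of the path, in electronic energy at ωB97M-V/def2-TZVP//B3LYP-D3(BJ)/def2-SVP in the gas phase.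

Next comes the level of theory. On the geometries optimised at B3LYP-D3(BJ)/def2-SVP, the saddle point's and those of the minima on both sides, the barrier in electronic energy above the reactant at its lowest located minimum in the gas phase comes to 25.8 kcal/mol at B3LYP-D3(BJ)/def2-SVP, 24.2 kcal/mol at B3LYP-D3(BJ)/def2-TZVP, 28.5 kcal/mol at PBE0-D3(BJ)/def2-TZVP, 33.0 kcal/mol at ωB97X-D/def2-TZVP and 33.4 kcal/mol at ωB97M-V/def2-TZVP. Each shift counts from the level of the geometries. Going from B3LYP-D3(BJ)/def2-SVP to B3LYP-D3(BJ)/def2-TZVP//B3LYP-D3(BJ)/def2-SVP, in electronic energy in the gas phase, lowers the barrier, counted from the reactant at its lowest located minimum, by 1.6 kcal/mol. In the next case, going from B3LYP-D3(BJ)/def2-SVP to PBE0-D3(BJ)/def2-TZVP//B3LYP-D3(BJ)/def2-SVP, in electronic energy in the gas phase, raises the barrier, counted from the reactant at its lowest located minimum, by 2.7 kcal/mol. And in the last, going from B3LYP-D3(BJ)/def2-SVP to ωB97X-D/def2-TZVP//B3LYP-D3(BJ)/def2-SVP, in electronic energy in the gas phase, raises the barrier, counted from the reactant at its lowest located minimum, by 7.2 kcal/mol.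

Where does the step lead? One figure is a -15.9 kcal/mol reaction energy between the minima at the two ends of the path, in electronic energy at B3LYP-D3(BJ)/def2-SVP in the gas phase. A second is a -18.3 kcal/mol reaction energy between the minima at the two ends of the path, in electronic energy at ωB97M-V/def2-TZVP//B3LYP-D3(BJ)/def2-SVP in the gas phase. A third is a -19.5 kcal/mol reaction energy between the reactant and the product, each at its lowest located minimum, in electronic energy at ωB97M-V/def2-TZVP//B3LYP-D3(BJ)/def2-SVP in the gas phase. The blind forecast of -19.0 kcal/mol for the reaction energy in electronic energy between the reactant and the product, each at its lowest located minimum at ωB97M-V/def2-TZVP//B3LYP-D3(BJ)/def2-SVP in the gas phase proved 0.5 kcal/mol too high, which counts as a hit.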